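Which bonds have to be made and broken in `COB(OC)[C@@H:4]1[CH:8]=[CH:7][CH2:5]1>>COB(OC)/[CH:4]=[CH:8]/[CH:7]=[CH2:5]`?

As drawn, from left to right, this step is an electrocyclic ring opening of a cyclobutene.

What is the molecule on the left? The reactant, `COB(OC)[C@@H:4]1[CH:8]=[CH:7][CH2:5]1`, is a ring of four carbon atoms with one double bond in it. Going round the ring, C4 is joined to C8, C8 to C7 by the double bond, C7 to C5, and C5 back to C4.

What happens to these four ring bonds? C4-C5 breaks, and with it the ring opens. C4-C8 rises to a double bond. C7-C5 rises to a double bond. C8-C7 drops to a single bond. No bond arises between atoms that were unbonded: the four carbons stay linked in the sequence C4, C8, C7, C5, and the two atoms that lose their link, C4 and C5, become the two ends of that chain.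

What is the molecule on the right? The product, `[CH2:5]=[CH:7]/[CH:8]=[CH:4]/B(OC)OC`, is an open-chain diene: the double bonds C4-C8 and C7-C5 are joined by the single bond C8-C7. The double bond C4-C8 is drawn trans, with the boron group and C7 on opposite sides of it.

What does each reacting atom carry? C4 carries the dimethoxyboryl group, a boron atom bonded directly to carbon and bearing two methoxy groups, and one hydrogen. It keeps both in the product, where the boron group stands at one end of the diene. C8 and C7 carry one hydrogen each, on both sides of the arrow. C5 is a methylene carbon in the reactant and a methylene end in the product, with two hydrogens throughout. Of the four reacting atoms, C4 alone bears a group other than hydrogen, and that group stands on one end of the breaking bond C4-C5. C8, next to C4, bears only its hydrogen.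

Does the step touch a stereocentre? C4 is one in the reactant, with boron, hydrogen, C5 and C8 as its four different neighbours. The product, with C4 doubly bonded to C8, has none.

Counted from the minimum at the reactant end of the path, the energies are electronic, at B3LYP-D3(BJ)/def2-SVP in the gas phase; how far a bond has come is measured by the share made of its change in Wiberg bond order from end to end of the path. The step has a barrier of 30.9 kcal/mol and a reaction energy of -13.9 kcal/mol. At the saddle point C4-C5 measures 2.16 Å (bond order 0.61).

There the breaking bond has come 41% of its way; in its class, 210 steps computed alike, the median is 45% and eight of ten lie between 41% and 49%: this step lies at the lower edge of that span, within a point of its end. Of these steps the half with a reaction energy of -9.5 kcal/mol or under has its saddle points at a median of 46%, the other half at 43%: 3 points apart, the more downhill half the further along, but step by step no tie bears it out (a correlation of +0.08 between reaction energy and progress): in this class the two halves do not part clearly; this step is of the more downhill half. Three classes computed alike, in the order of their median reaction energies, each with that median and with the median of how far the bonds have come at its saddle points: 405 steps of the kind a 1,3-dipolar cycloaddition of a sulfine (a thiocarbonyl oxide) to an alkyne: -57.5 kcal/mol, 30%; 53 steps of the kind a [2+2] cycloaddition of a ketene with an alkene to a cyclobutanone: -28.4 kcal/mol, 41%; this step's own class, 210 steps: -9.5 kcal/mol, 45%. A next step of this step's class has 4 points to allow for around the class's median: eight of ten or more of its steps keep within that. At the more reliable ωB97M-V/def2-TZVP the median reaction energy for the 1,3-dipolar cycloaddition of a sulfine to an alkyne would be about -50 kcal/mol in place of -57.5 kcal/mol.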